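`C[C:1]#[CH:3].C[Si](C)(C)C[S:2][OH:8]>>C[Si](C)(C)C[S@@:2](/[CH:3]=[CH:1]/C)=[O:8]`

`C[C:1]#[CH:3].C1CCC([S:2][OH:8])C1>>C/[CH:1]=[CH:3]/[S@:2](C1CCCC1)=[O:8]`

Read from left to right, both reactions drawn here are of one class: each is a syn addition of a sulfenic acid to an alkyne over five centres, giving the vinyl sulfoxide.

Both reactions use the same alkyne, propyne, in which the internal carbon C1 carries the methyl group and the terminal carbon C3 carries one hydrogen. The partner in each reaction is a sulfenic acid, in which S2 is bonded to the oxygen O8 and O8 carries the hydrogen H8. The reacting atoms are the same in the (trimethylsilyl)methyl member and the cyclopentyl member: C1-H8 forms, C3-S2 forms, and O8-H8 breaks. C1-C3 is a triple bond in the alkyne and a double bond in the product. The one group that is changed sits directly on S2, an atom that gains a bond. In the (trimethylsilyl)methyl member, S2 is bonded to a methylene carbon, and that carbon carries a silicon atom with three methyl groups. In the cyclopentyl member, S2 is bonded to one carbon of a ring. That ring is saturated and consists of five carbon atoms. Each product is a vinyl sulfoxide, with S2 and H8 cis across C1-C3. The sulfur-oxygen bond is drawn single in each acid and double in each sulfoxide.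

Both kinds of energy are computed on one set of geometries, optimised at B3LYP-D3(BJ)/def2-SVP, with the harmonic frequencies from there; for either member a barrier is the height above the separated molecules; a gap is called only where it is larger than 1.0 kcal/mol; every barrier below is computed at B3LYP-D3(BJ)/def2-SVP in the gas phase; a free energy here means 298.15 K and an ideal gas at 1 atm for every molecule; at the saddle point the two molecules move as one: of two molecules' translation and rotation only one molecule's is left, and the free energy counts that loss where the electronic energy does not. For the (trimethylsilyl)methyl member the barrier in electronic energy is 9.6 kcal/mol, for the cyclopentyl member it is 11.1 kcal/mol; the gap is 1.5 kcal/mol, and the lower barrier is the (trimethylsilyl)methyl member's. The (trimethylsilyl)methyl member's barrier stands at 20.1 kcal/mol and the cyclopentyl member's at 20.7 kcal/mol in free energy; with 0.6 kcal/mol between the two, the barriers are too close to call. The (trimethylsilyl)methyl member's barrier moves by +10.5 kcal/mol from electronic energy to free energy, the cyclopentyl member's by +9.6 kcal/mol; the gap between the two, counted as the cyclopentyl member's barrier less the (trimethylsilyl)methyl member's, changes from +1.5 kcal/mol to +0.6 kcal/mol, by 0.9 kcal/mol. For the 274 pairs counted in this class, which 197 reactions make up, barriers move by 10.3 kcal/mol in the median, gaps by 0.3 kcal/mol, each taken without its sign; in eight of ten pairs the gap moves by 0.7 kcal/mol at most; of the 119 pairs whose gap is called in electronic energy, the order in free energy is the same in 101, the reverse in none and too close to call in 18; the count takes in this pair too. If a further pair of this class is in question, carry the gap over from electronic energy to free energy unchanged and allow 0.7 kcal/mol, which covers eight cases of ten; a single barrier is another matter: its median move, 10.3 kcal/mol, is at least twice the gap's, 0.3 kcal/mol; these numbers leave aside how near the harmonic treatment comes to the truth. This pair's gap moves by 0.9 kcal/mol, beyond the allowance of 0.7 kcal/mol; the pair's order, called in electronic energy, comes too close to call in free energy.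

How often such an estimate holds was counted on some computed cases of the class; for further cases it may hold less often.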